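The forecaster could see the structures, the bonds that change, the level, the medium and what was asked, but no number of the calculation. The reaction as drawn is `Fc1ccc([NH2+:9][BH3-:8])cc1.[CH2:1]=[O:3]>>Fc1ccc([NH:9][BH2:8])cc1.[CH3:1][OH:3]`. As drawn, from left to right, this step is a transfer of two hydrogens from an amine borane to a carbonyl group. Partner A is `[BH3-:8][NH2+:9]c1ccc(F)cc1`, which bears H8, H9, B8 and N9, and partner B is `[CH2:1]=[O:3]`, which bears C1 and O3.

Reading the drawing the way one reads any reaction scheme, H8 and B8 are bonded, H9 and N9 are bonded, and N9 also carries the fluorophenyl ring. N9 has a positive formal charge and B8 a negative one. Two bonds form, H8-C1 and H9-O3, and two break, B8-H8 and H9-N9. C1-O3 drops to a single bond.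

The forecaster pictured H8 crossing to C1 and H9 crossing to O3 in one event. The forecaster reasoned that the fluorophenyl ring should make the nitrogen-hydrogen bond more acidic and ease the move of the proton. The forecaster also reasoned that the same nitrogen would donate less to boron and that the hydride would leave a little less readily. The forecaster judged that formaldehyde should be an undemanding target for the hydride. The forecaster expected the barrier to come from breaking two bonds in one step and shifting charge around the cycle. The forecaster pictured the hydride about halfway across at the transition state, with the boron-hydrogen bond stretched and the new carbon-hydrogen bond still long. The forecaster concluded that the transition state would be central, with both new bonds and both old bonds about half changed.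

Now to the calculation, which locates a saddle point with a single imaginary frequency of 600i cm-1, and along the path the bonds change in one stage. Barriers are counted from the complex of the two partners; unless something else is named they are given in free energy (low modes after Grimme, 1 M), in the gas phase, at ωB97M-V/def2-TZVP//B3LYP-D3(BJ)/def2-SVP. How high is the climb? On the geometries optimised at B3LYP-D3(BJ)/def2-SVP, the saddle point's and those of the minima on both sides, the barrier in free energy (low modes after Grimme, 1 M) above the complex of the two partners in the gas phase comes to 7.1 kcal/mol at B3LYP-D3(BJ)/def2-SVP, 10.5 kcal/mol at M06-2X/6-31G(d), 4.2 kcal/mol at PBE0-D3(BJ)/def2-SVP, 10.5 kcal/mol at ωB97X-D/6-311+G(d,p) and 11.6 kcal/mol at ωB97M-V/def2-TZVP. The blind forecast of 22.0 kcal/mol for the barrier in free energy (low modes after Grimme, 1 M) above the complex of the two partners at ωB97M-V/def2-TZVP//B3LYP-D3(BJ)/def2-SVP in the gas phase was 10.4 kcal/mol too high.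

The step as a whole has a reaction energy in free energy (low modes after Grimme, 1 M) between the minima at the two ends of the path at ωB97M-V/def2-TZVP//B3LYP-D3(BJ)/def2-SVP in the gas phase that comes to -23.5 kcal/mol. Bending the two molecules into their saddle-point shapes carries a price: the electronic distortion energy of partner B at B3LYP-D3(BJ)/def2-SVP in the gas phase, 11.1 kcal/mol, is smaller than that of partner A, 16.7 kcal/mol. Against that price stands an electronic interaction energy of -33.8 kcal/mol between the two distorted partners at the transition state at B3LYP-D3(BJ)/def2-SVP in the gas phase. The separate partners offer two orbital pairings, and the gap from the HOMO of partner B to the LUMO of partner A at B3LYP-D3(BJ)/def2-SVP, 6.2 eV, is larger than the gap from the HOMO of partner A to the LUMO of partner B at B3LYP-D3(BJ)/def2-SVP, 5.8 eV.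

Next comes the geometry, starting with the hydride. The new bond H8-C1 ends with an H8-C1 distance of 1.11 Å at the product end of the path and stands at an H8-C1 distance of 1.42 Å at the transition state. The forecast of 1.42 Å for H8-C1 was exactly right, which counts as a hit. On the boron side, B8-H8 goes from a B8-H8 distance of 1.22 Å at the reactant end of the path to a B8-H8 distance of 1.36 Å at the transition state. The forecast of 1.38 Å for B8-H8 was 0.02 Å too long, which counts as a hit.

The other moving hydrogen is H9. H9-N9 goes from an H9-N9 distance of 1.03 Å at the reactant end of the path to an H9-N9 distance of 1.12 Å at the transition state. On the oxygen side, H9-O3 ends with an H9-O3 distance of 0.97 Å at the product end of the path and stands at an H9-O3 distance of 1.41 Å at the transition state.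

Lengths give one view of the saddle point, and electron sharing gives another. Bond orders are Wiberg bond orders in the IAO basis, at B3LYP-D3(BJ)/def2-SVP. For the hydride, the calculation has a B8-H8 bond order of 0.54 at the transition state and an H8-C1 bond order of 0.41. The path of the proton has an H9-N9 bond order of 0.63 and an H9-O3 bond order of 0.26. Between the heavy atoms the calculation has a C1-O3 bond order of 1.43 and a B8-N9 bond order of 0.87.

Counted over the whole path, B8-H8 has made 45% of its change in bond order, and H8-C1 has made 42% of its change in bond order. For the proton, H9-N9 has made 24% of its change in bond order, and H9-O3 has made 24% of its change in bond order. The four forming and breaking bonds have made 34% of their change in bond order on average. The blind forecast that the transition state would be central does not hold: this is an early transition state.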